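`Br[C:2]([CH:6]=[CH2:9])=[CH2:3].Fc1cccc([CH:7]=[O:5])c1`

The ring to watch has six atoms at the saddle point, C3, C2, C6, C9, C7 and O5, and its shape there is exo: `Br[C:2]([CH:6]=[CH2:9])=[CH2:3].Fc1cccc([CH:7]=[O:5])c1>>Fc1cccc([C@@H:7]2[CH2:9][CH:6]=[C:2](Br)[CH2:3][O:5]2)c1`.

Reading the left side first. In `[CH2:9]=[CH:6][C:2](=[CH2:3])Br` the four carbons C9, C6, C2 and C3 make a chain with a double bond at each end, and bromine sits on C2. In `[O:5]=[CH:7]c1cccc(F)c1` the carbon C7 carries a double bond to O5 and is attached to a fluorinated benzene ring. Two bonds form, C9-C7 and C3-O5. C9-C6 drops to a single bond, C2-C3 drops to a single bond, C7-O5 drops to a single bond, and C6-C2 rises to a double bond. The drawn product `Fc1cccc([C@@H:7]2[CH2:9][CH:6]=[C:2](Br)[CH2:3][O:5]2)c1` is a six-membered ring that contains O5, with bromine on C2 and the fluorinated benzene ring on C7.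

The step drawn here, read from left to right, is a hetero-Diels-Alder reaction of a diene with a heterodienophile.

The saddle point and the minima on both sides were optimised at B3LYP-D3(BJ)/def2-SVP in the gas phase. Every other level in these notes is a single point on those structures. So what is open for this step? How high is the barrier at each level? What does the reaction energy come to at each? And how far does each barrier sit from the value at the geometry's own level?

The setting, unless another is named: electronic energy, B3LYP-D3(BJ)/def2-SVP, the gas phase, with a barrier measured from the separated molecules.

Start with the saddle point as optimised, where the calculation gives a barrier of 22.5 kcal/mol above the separated molecules, in electronic energy at B3LYP-D3(BJ)/def2-SVP in the gas phase. The first single point on those structures yields a barrier of 22.6 kcal/mol above the separated molecules, in electronic energy at PBE0-D3(BJ)/def2-TZVP//B3LYP-D3(BJ)/def2-SVP in the gas phase. The second yields a barrier of 27.8 kcal/mol above the separated molecules, in electronic energy at ωB97M-V/def2-TZVP//B3LYP-D3(BJ)/def2-SVP in the gas phase. The third, from a neighbouring name in the same family, yields a barrier of 28.9 kcal/mol above the separated molecules, in electronic energy at ωB97X-D/def2-TZVP//B3LYP-D3(BJ)/def2-SVP in the gas phase.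

Now the two ends of the step, levels in the same order. The starting entry is a reaction energy that comes to -23.9 kcal/mol between the separate, relaxed molecules of the two sides, in electronic energy at B3LYP-D3(BJ)/def2-SVP in the gas phase. Next stands a reaction energy that comes to -28.1 kcal/mol between the separate, relaxed molecules of the two sides, in electronic energy at PBE0-D3(BJ)/def2-TZVP//B3LYP-D3(BJ)/def2-SVP in the gas phase. The third entry is a reaction energy that comes to -25.7 kcal/mol between the separate, relaxed molecules of the two sides, in electronic energy at ωB97M-V/def2-TZVP//B3LYP-D3(BJ)/def2-SVP in the gas phase. The fourth is a reaction energy that comes to -24.5 kcal/mol between the separate, relaxed molecules of the two sides, in electronic energy at ωB97X-D/def2-TZVP//B3LYP-D3(BJ)/def2-SVP in the gas phase.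

Back to the barrier, this time as shifts against the geometry's own level, again in that order.

Going from B3LYP-D3(BJ)/def2-SVP to PBE0-D3(BJ)/def2-TZVP//B3LYP-D3(BJ)/def2-SVP, in electronic energy in the gas phase, moves the barrier, counted from the separated molecules, by 0.1 kcal/mol: the two values count as about the same. Next, going from B3LYP-D3(BJ)/def2-SVP to ωB97M-V/def2-TZVP//B3LYP-D3(BJ)/def2-SVP, in electronic energy in the gas phase, raises the barrier, counted from the separated molecules, by 5.3 kcal/mol. Then, going from B3LYP-D3(BJ)/def2-SVP to ωB97X-D/def2-TZVP//B3LYP-D3(BJ)/def2-SVP, in electronic energy in the gas phase, raises the barrier, counted from the separated molecules, by 6.4 kcal/mol.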